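Which bonds change in the step `CCC[C:2](=[O:3])[C:7]1=[C:8]([CH3:9])CCC1>>CCC/[C:2]([OH:3])=[C:7]1\CCC[C:8]1=[CH2:9]`, and what barrier belongs to it? The bond H9-O3 has to be made and the bond H9-C9 has to be broken. The step drawn here, read from left to right, is a [1,5] sigmatropic shift of hydrogen from a methyl group, cis to the carbonyl group, to the oxygen of an enone or enal, giving a dienol. The reactant `CCC[C:2](=[O:3])[C:7]1=[C:8]([CH3:9])CCC1` is built on a five-membered carbon ring with one double bond in the ring. That double bond joins C7 and C8. C7 carries the carbonyl carbon C2, which holds O3 as its carbonyl oxygen and a straight propyl chain as its other substituent. C8 carries the methyl carbon C9, and H9 is one of the three hydrogens on C9. The atoms C9, C8, C7, C2 and O3 form an unbroken chain of bonds, with H9 on C9 at one end and the carbonyl oxygen at the other. In the dienol `[CH2:9]=[C:8]1CCC/[C:7]1=[C:2](/[OH:3])CCC`, the former H9 stands on O3, which is now a hydroxyl group on C2, and C9 is a methylene end on the ring. C9-C8 rises to a double bond and C7-C2 rises to a double bond, while C8-C7 drops to a single bond and C2-O3 drops to a single bond. The geometries come from B3LYP-D3(BJ)/def2-SVP; the barriers, electronic energies in the gas phase, count from the reactant at its lowest located minimum. At B3LYP-D3(BJ)/def2-SVP this step's barrier is 30.5 kcal/mol, at B3LYP-D3(BJ)/def2-TZVP 30.8 kcal/mol: a move by +0.3 kcal/mol. In its class, 225 steps computed alike, the same change comes to +1.1 kcal/mol in the median and to between +0.7 kcal/mol and +1.7 kcal/mol in eight of ten: this step lies under the lower end of that span. What carries over to a next step computed alike is the barrier at B3LYP-D3(BJ)/def2-SVP plus the class's median, with an allowance of 0.6 kcal/mol, as an estimate of the barrier at B3LYP-D3(BJ)/def2-TZVP: eight of ten or more of the steps counted came within the allowance. With no median added, this step's two barriers, 30.5 kcal/mol and 30.8 kcal/mol, are 0.3 kcal/mol apart; counting the median in, the sum is 31.6 kcal/mol, the distance 0.8 kcal/mol: outside the allowance; on this step the median added makes the miss larger, not smaller. This step belongs to the 225 steps counted.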